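Student: In `CC(=O)[C:4]#[N+:2][O-:6].CC(=O)O[CH:1]=[CH2:9]>>CC(=O)O[C@H:1]1[C:4](C(C)=O)=[N:2][O:6][CH2:9]1`, how far along its path does the saddle point lie, and where does that place this step among its like?

Tutor: Two bonds have to be made, C4-C1 and O6-C9, and as drawn none has to break outright, while C4-N2 drops to a double bond and C1-C9 drops to a single bond. Those are the changes to keep in view. As drawn, from left to right, this step is a 1,3-dipolar cycloaddition of a nitrile oxide to an alkene.

Let us go through the atoms patiently, one molecule at a time. The nitrile oxide is `CC(=O)[C:4]#[N+:2][O-:6]`. In it C4 is triple-bonded to N2, N2 carries a formal positive charge, and O6, bonded to N2, carries a formal negative charge. C4 also bears an acetyl group, attached through the carbonyl carbon of that group, and this is the one substituent on the three atoms C4, N2 and O6.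

The alkene is vinyl acetate, `[CH2:9]=[CH:1]OC(C)=O`. Its double bond runs between C1 and C9. C1 bears one hydrogen and the acetoxy group, which is attached through its oxygen. C9 is a methylene end with two hydrogens and no other substituent.

Which end goes to which? As drawn, C4 meets C1, the carbon with the acetoxy group, and O6 meets C9, the methylene end. The product is `CC(=O)O[C@@H]1CON=C1C(C)=O`. It holds a five-membered ring of one oxygen, one nitrogen and three carbons.

Now walk round that ring. C4 is double-bonded to N2 and still bears its acetyl group. N2 is singly bonded to O6, and the formal charges of the nitrile oxide are gone. O6 is bonded to C9, C9 to C1, and C1 back to C4. C1 keeps its hydrogen and its acetoxy group and is a stereocentre, drawn with one configuration. The two groups of the product therefore stand on neighbouring ring carbons, the acetyl group on C4 and the acetoxy group on C1, and C9 carries only its two hydrogens.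

At the saddle point the reacting atoms C4, N2, O6, C9 and C1 form a ring of five atoms.

Energies are electronic, at B3LYP-D3(BJ)/def2-SVP in the gas phase, counted from the complex of the two partners; how far a bond has come means the share made of its change in Wiberg bond order between the path's two ends. 19.3 kcal/mol up to the saddle point, -30.1 kcal/mol from end to end of the path. The saddle point has C4-C1 at 2.18 Å (bond order 0.33) and O6-C9 at 2.24 Å (bond order 0.26). There the two forming bonds have come 31% of their way on the mean; in its class, 1,461 steps computed alike, the median is 26% and eight of ten lie between 21% and 31%: this step lies at the upper edge of that span, within a point of its end. Cut in two at their median reaction energy, -34.6 kcal/mol, these steps part so: the more downhill half has its saddle points at a median of 24%, the other half at 29%: in this class the bonds have come less far at the saddle points of the more downhill steps; this step is of the less downhill half. Three classes computed alike, in the order of their median reaction energies, each with that median and with the median of how far the bonds have come at its saddle points: this step's own class, 1,461 steps: -34.6 kcal/mol, 26%; 165 steps of the kind a hetero-Diels-Alder reaction of a heterodiene with an alkene: -29.0 kcal/mol, 35%; 34 steps of the kind a Nazarov cyclisation: -2.8 kcal/mol, 45%. Within 5 points of the median of this step's class: there lie eight of ten or more of its steps, and so much a next step of the class has to allow for; less far the more downhill that next step is. This step's reaction energy is better taken from ωB97M-V/def2-TZVP, which on the same geometries gives -39.2 kcal/mol. At ωB97M-V/def2-TZVP the median reaction energy for this step's class would be about -45 kcal/mol in place of -34.6 kcal/mol.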